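The reaction under discussion is drawn as `n1(ccnc1[C:4]#[CH:5])C#Cc1ccccc1.c1c(ccc([N:3]=[N+:6]=[N-:1])c1)OC>>c1c(ccc(-[n:3]2[c:4]([cH:5][n:1][n:6]2)-c2n(C#Cc3ccccc3)ccn2)c1)OC`. In the substrate, C4 joins the imidazole ring and C5 is the terminal alkyne carbon, bearing hydrogen. In the anisyl azide, N3 bears the methoxy-substituted aryl ring, N6 is the central nitrogen and N1 the terminal one. The second alkyne, on the imidazole nitrogen, carries a phenyl ring and is drawn unchanged in the product. Two bonds form between the partners, C5-N1 and C4-N3. This is a cycloaddition of an azide to a terminal alkyne that gives the 1,5-triazole.

The forecaster was given the structures, the changing bonds, the method and the questions, and no number. The forecaster expected one transition state in which both new bonds grow together. The forecaster reasoned that bending the azide and the alkyne out of linearity would be the main cost of the step. The forecaster reasoned that the imidazole group should make the alkyne somewhat electron-poor. It expected the anisyl azide to be relatively electron-rich, and it reasoned that this pairing should lower the barrier slightly. This orientation was thought to gain less from that help. The forecaster judged that the aryl ring would come close to the heteroaryl group on C4, and it reasoned that twisting of the rings could relieve part of that cost. The forecaster argued that weak contacts between the partners would be lost at the transition state, and it expected a barrier close to that of simple azide and alkyne pairs. The forecaster expected the two new bonds to be unequal at the transition state. It reasoned that C5-N1 should be the shorter, since N1 should move in easily toward the unsubstituted C5. The forecaster expected C4-N3 to be the longer because it joins two substituted centres in a weaker nucleophilic match.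

The coordinates and energies were computed with OrbMol v2 (a neural network potential). The potential imitates ωB97M-V/def2-TZVPD. Energies and geometries both carry a correction from a small network taught on like steps at the potential's target DFT level. For the energies, barriers count from the complex of both partners, in gas-phase electronic energy. For the height of the step, the calculation shows a 24.2 kcal/mol barrier. The blind guess of 21.0 kcal/mol for the barrier proved 3.2 kcal/mol too low. The overall balance of the step is a -65.7 kcal/mol reaction energy, from start to end of the path. The start is one located arrangement of the partners, in one conformer, which need not be the lowest.

The bonds come next, and Wiberg bond orders and charges are those of GFN2-xTB. The alkyne unit shows a bond order of 2.51 for C5-C4 in the transition state, and the azide unit shows a bond order of 1.45 for N3-N6 and a bond order of 2.05 for N6-N1. The two new bonds carry a bond order of 0.33 for C5-N1 and a bond order of 0.21 for C4-N3.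

For comparison, the bonds of the new ring appear as C5-N1 at 1.35 Å at the path's end and C4-N3 at 1.36 Å at the product end of the path. Against these stands C5-N1 at 2.06 Å at the saddle. The forecast of 2.02 Å for C5-N1 lay 0.04 Å too short. The second new bond appears as C4-N3 at 2.20 Å in the transition structure. The guess of 2.25 Å for C4-N3 was 0.05 Å too long.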